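`CC(C)=[C:9]=[O:4].O=[C:1]=[CH:7]C(F)(F)F`

Two methyl groups sit on the carbon next to C9, and a hydrogen and a trifluoromethyl group sit on C7, in the reaction as drawn: `CC(C)=[C:9]=[O:4].O=[C:1]=[CH:7]C(F)(F)F>>CC(C)=[C:9]1[O:4][C:1](=O)[C@H:7]1C(F)(F)F`. The step drawn here, read from left to right, is a [2+2] cycloaddition of two ketenes to a 4-alkylidene beta-lactone (the diketene type).

Which molecules stand on the left? The molecule `CC(C)=[C:9]=[O:4]` is dimethylketene: C9 is its central carbon, double-bonded to O4 on one side and to the carbon with the two methyl groups on the other. The molecule `O=[C:1]=[CH:7]C(F)(F)F` is trifluoromethylketene: C1 is its central carbon, double-bonded to C7 on one side and to an unlabelled oxygen on the other.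

What stands on the right? The product `CC(C)=[C:9]1[O:4][C:1](=O)[C@H:7]1C(F)(F)F` is one molecule with a four-membered ring of three carbons and one oxygen. Its ring runs from C9 through O4 and C1 to C7. The carbon with the two methyl groups lies outside the ring, double-bonded to C9, and the unlabelled oxygen lies outside it as the carbonyl oxygen of C1.

Which bonds differ between the two sides? The new bonds are C7-C9 and C1-O4. C7-C1 drops to a single bond, and C9-O4 drops to a single bond.

What does C7 carry on the product side? It bears hydrogen, the trifluoromethyl group, C1 and C9, and it is drawn with a defined configuration.

The comparison is of electronic energies in the gas phase; both levels are run on one set of geometries, from B3LYP-D3(BJ)/def2-SVP; a reaction energy is the difference between the separate, relaxed molecules of the two sides. The reaction energy of this step is -30.5 kcal/mol at M06-2X/def2-TZVP, -32.2 kcal/mol at ωB97M-V/def2-TZVP: the reaction energy shifts by -1.7 kcal/mol. Over 134 counted steps of this class, the shift has its median at -1.9 kcal/mol; -2.5 kcal/mol to -1.3 kcal/mol holds eight of ten; this step, one of those counted, lies inside that span. As to a further step of the class, the estimate of the reaction energy at ωB97M-V/def2-TZVP is the value at M06-2X/def2-TZVP less 1.9 kcal/mol, with a margin of 0.6 kcal/mol (how far the span above reaches from its median); what the margin covers is the shift's spread among the counted steps, not the error of either level. This step by the rule: -30.5 kcal/mol less 1.9 kcal/mol comes to -32.4 kcal/mol; the calculation at ωB97M-V/def2-TZVP has -32.2 kcal/mol, 0.2 kcal/mol away, inside the margin.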